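`CS[CH:6]=[C:1]=O.CC(C)(C)OC[CH:8]=[O:2]>>CS[C@H:6]1[C:1](=O)[O:2][C@@H:8]1COC(C)(C)C`

`O=[C:1]=[CH:6]F.CC(C)(C)OC[CH:8]=[O:2]>>CC(C)(C)OC[C@H:8]1[C@H:6](F)[C:1](=O)[O:2]1`

Each of the two reactions drawn here, read from left to right, is a [2+2] cycloaddition of a ketene with a carbonyl compound to a beta-lactone.

One change separates the two drawings: the group on C6, a sulfur atom carrying a methyl in the methylthio member and a fluorine atom in the fluoro member. Everything else is shared. Each member starts from a substituted ketene: C6 carries the varied group and one hydrogen and is double-bonded to C1, and C1 is double-bonded to its own oxygen atom. The partner in both is the same aldehyde, with C8 double-bonded to O2; C8 also carries a hydrogen and a methylene group, linked through an ether oxygen to a tert-butyl group. Two new bonds form, C6-C8 and C1-O2, and no bond is drawn as breaking outright. C6-C1 drops to a single bond, and C8-O2 drops to a single bond. The changed group stands directly on C6, an atom that takes one of the new bonds. The product of each member is a four-membered ring of C6, C1, O2 and C8, with three carbons and one oxygen. In that ring C1 keeps its oxygen atom as a carbonyl, C6 holds the varied group and C8 holds the tert-butoxymethyl side chain.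

No lower barrier is named where the two lie within 1.0 kcal/mol; the geometries come from B3LYP-D3(BJ)/def2-SVP for both levels; the two barriers have one kind of zero: the separated molecules; the numbers compared are electronic energies in the gas phase.

At B3LYP-D3(BJ)/def2-SVP the barrier is 14.9 kcal/mol for the methylthio member and 7.3 kcal/mol for the fluoro member; between the two lies a gap of 7.6 kcal/mol, the fluoro member being the lower.

For the methylthio member the barrier at ωB97M-V/def2-TZVP is 21.0 kcal/mol, for the fluoro member it is 11.5 kcal/mol: the two lie 9.5 kcal/mol apart, and the fluoro member has the lower barrier.

The barriers move by +6.1 kcal/mol for the methylthio member and by +4.2 kcal/mol for the fluoro member between B3LYP-D3(BJ)/def2-SVP and ωB97M-V/def2-TZVP; the fluoro member's barrier less the methylthio member's makes a gap of -7.6 kcal/mol before the change and of -9.5 kcal/mol after, a move of 1.9 kcal/mol.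

Across 461 counted pairs of 357 reactions in this class, by size, the median move is 4.7 kcal/mol for a barrier and 0.7 kcal/mol for a gap, and eight gaps of ten move by 1.5 kcal/mol or less; of the 338 pairs whose gap is called at B3LYP-D3(BJ)/def2-SVP, the order is kept at ωB97M-V/def2-TZVP by 306, turned round by 4 and too close to call for 28; the count holds this pair too.

If a further pair of this class is in question, the gap at B3LYP-D3(BJ)/def2-SVP carries over to ωB97M-V/def2-TZVP as it is, within 1.5 kcal/mol in eight cases of ten; a barrier by itself moves by 4.7 kcal/mol in the median, at least twice as far as a gap (0.7 kcal/mol); the 1.5 kcal/mol comes from the spread of the gaps' moves and holds nothing of the error of either level.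

Worked on this pair: a move of 1.9 kcal/mol, beyond the 1.5 kcal/mol that eight of ten keep; and the order stands: the lower barrier is the fluoro member's at B3LYP-D3(BJ)/def2-SVP and at ωB97M-V/def2-TZVP.

How often such an estimate holds was counted on some computed cases of the class; for further cases it may hold less often.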